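Start with the groups around the reacting atoms in the drawing: `C(CC)C[C@H]([C@@H]1N(c2c(cccc2)C(=O)N1)[C:4]([O:1][C:9]([CH3:3])(C)C)=[O:7])CC>>c12C(=O)N[C@@H](N([C:4](=[O:1])[OH:7])c2cccc1)[C@@H](CCCC)CC.[CH2:3]=[C:9](C)C`. C4 is a carbonyl carbon bonded to O7, to O1 and to a ring nitrogen. O1 carries a tert-butyl group with C9 as its central carbon. C3 is one of the three methyl carbons on C9, and H3 is one of the hydrogens on C3. The nitrogen on C4 is also bonded to a benzene ring. That nitrogen belongs to a six-membered ring fused to the benzene ring. This ring also holds an amide group, and a branched alkyl side chain hangs on its carbon between the two nitrogens.

As drawn, the step is a loss of isobutene from a tert-butyl carbamate.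

Two bonds break, O1-C9 and C3-H3, and one forms, O7-H3. C4-O1 turns into a double bond, C4-O7 becomes single, and C9-C3 becomes a double bond.

The forecaster reasoned that the tertiary C9 could carry substantial positive charge. It expected a strongly polar transition state, with the O1-C9 break further along than the proton transfer. The forecaster pictured something close to a tert-butyl cation paired with a carbamate anion. The forecaster reasoned that the nitrogen on C4 would make O7 more basic by donating into the carbonyl. It argued that the aryl ring would weaken that donation. H3 should lie between C3 and O7 and slightly closer to oxygen, because O7 should be a strong base in that ion pair. The forecaster judged that nothing in the gas phase would stabilise the separated charge. It expected the barrier to reflect that.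

In the reactant the calculation gives O1-C9 measuring 1.47 Å in the path's first minimum and a C3-H3 distance of 1.09 Å at the reactant end. The structure at the top of the step has lengths of 1.41 Å for O7-H3 and 2.18 Å for O1-C9 and 1.25 Å for C3-H3 in the transition state. H3 thus lies closer to C3 than to O7, so the guess that it would be slightly closer to oxygen did not hold. The guess of 1.30 Å for O7-H3 proved 0.11 Å too short. On the breaking side, the guess of 2.40 Å for O1-C9 came out 0.22 Å too long. In the product, the former H3 sits on O7, with an O7-H3 length of 0.98 Å at the path's end.

Lengths tell one part of the story, and bond orders tell another. Here Wiberg bond orders are those of GFN2-xTB. The two bonds to H3 appear as O7-H3 with a bond order of 0.27 in the transition structure and C3-H3 with a bond order of 0.55. The bond to the leaving oxygen appears as O1-C9 with a bond order of 0.20. At the carbonyl carbon the saddle point shows C4-O7 with a bond order of 1.37 and C4-O1 with a bond order of 1.43. On the isobutene side there is C9-C3 with a bond order of 1.36.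

Now the height of the step.

The neural network potential OrbMol v2 provided coordinates and energies. The potential approximates ωB97M-V with def2-TZVPD. Every electronic energy holds a correction from a small network taught on like steps at the potential's target DFT level.

The scale is gas-phase free energy (Grimme's treatment of low modes, 1 atm and 298 K), from the minimum on the reactant side.

The calculation puts the step at a barrier of 35.3 kcal/mol. The blind guess of 35.0 kcal/mol for the barrier proved 0.3 kcal/mol too low. For the balance of the step, the products stand at a reaction energy of 7.3 kcal/mol from start to end of the path, the products lying together as one complex. A single starting conformer lies behind the barrier. Thermal terms stem from the potential without the correction.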